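In the reactant `C=[C:7](O)[N:1](C)[NH:6][CH3:4]` the carbon C7 carries a hydroxyl group and a terminal methylene group, to which it is doubly bonded, and it is singly bonded to the nitrogen N1. N1 bears a methyl group and is joined to the second nitrogen, N6. N6 holds one hydrogen and the methyl carbon C4, and H4 is one of the hydrogens on C4. The products are two fragments, `C/[N:1]=[NH+:6]\[CH2-:4]` and `[H]/[O+]=[CH:7]\[CH2-]`. In the nitrogen fragment the chain from C4 through N6 to N1 is kept, with a formal negative charge drawn on C4 and a formal positive charge on N6. In the oxygen fragment C7 now holds the former H4, beside its oxygen and its methylene carbon.

From these drawings the changes can be named. C4-H4 breaks and C7-H4 forms, so the hydrogen passes from the methyl carbon to the carbon that bears the hydroxyl group. N1-C7 breaks, and this cuts the molecule into its two fragments. N1-N6, drawn single in the reactant, rises to a double bond in the product; in the oxygen fragment as drawn, the bond from C7 to its methylene carbon drops to a single bond and the bond from C7 to its oxygen rises to a double bond. The atoms C7, N1, N6, C4 and H4 are the ones directly involved, and at the saddle point the reacting atoms form a ring of five atoms.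

The saddle point and the minima on both sides of it were optimised at B3LYP-D3(BJ)/def2-SVP; each of the other levels is a single point on those geometries. Two questions are open. How high is the barrier for a hydrogen transfer that also splits the molecule? By how much does that number differ when the energy is evaluated at another level?

As to the convention, barriers are counted from the minimum at the reactant end of the path; unless something else is named they are given in electronic energy, in the gas phase, at B3LYP-D3(BJ)/def2-SVP. For this hydrogen transfer with cleavage, with the saddle point and the minima on both sides kept as optimised at B3LYP-D3(BJ)/def2-SVP, the barrier in electronic energy above the minimum at the reactant end of the path in the gas phase comes to 74.9 kcal/mol at B3LYP-D3(BJ)/def2-SVP, 75.9 kcal/mol at B3LYP/def2-SVP, 81.4 kcal/mol at M06-2X/def2-TZVP and 80.9 kcal/mol at ωB97M-V/def2-TZVP.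

The energy between the two ends of the path is the next quantity. At the geometry's own level the fragmentation has a reaction energy of 20.1 kcal/mol in electronic energy between the minima at the two ends of the path at B3LYP-D3(BJ)/def2-SVP in the gas phase. The second value is a reaction energy of 19.0 kcal/mol in electronic energy between the minima at the two ends of the path at B3LYP/def2-SVP//B3LYP-D3(BJ)/def2-SVP in the gas phase. Next comes a reaction energy of 25.6 kcal/mol in electronic energy between the minima at the two ends of the path at M06-2X/def2-TZVP//B3LYP-D3(BJ)/def2-SVP in the gas phase. The fourth value is a reaction energy of 25.9 kcal/mol in electronic energy between the minima at the two ends of the path at ωB97M-V/def2-TZVP//B3LYP-D3(BJ)/def2-SVP in the gas phase.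

There remain the shifts of the barrier against the geometry's own level, taken in the same order. In electronic energy in the gas phase, the change from B3LYP-D3(BJ)/def2-SVP to B3LYP/def2-SVP//B3LYP-D3(BJ)/def2-SVP moves the barrier, counted from the minimum at the reactant end of the path, by 1.0 kcal/mol, which counts as about the same. In electronic energy in the gas phase, the change from B3LYP-D3(BJ)/def2-SVP to M06-2X/def2-TZVP//B3LYP-D3(BJ)/def2-SVP raises the barrier, counted from the minimum at the reactant end of the path, by 6.5 kcal/mol. In electronic energy in the gas phase, the change from B3LYP-D3(BJ)/def2-SVP to ωB97M-V/def2-TZVP//B3LYP-D3(BJ)/def2-SVP raises the barrier, counted from the minimum at the reactant end of the path, by 6.0 kcal/mol.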